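Given `C[C:8]1=[CH:2]CC[CH:7]=[CH:9]1.C[C:4]#[C:6]C#N>>C[C:8]1=[CH:9][C@@H:7]2CC[C@H:2]1[C:6](C#N)=[C:4]2C`, how far have the two new bonds come at the transition state, and how high is the climb?

Seeing only these structures, the forecaster reasoned that C2-C6 and C7-C4 would form in one transition state to unequal extents. It reasoned that the cyano group on C6 would make the triple bond an acceptor toward the ring diene. It expected the methyl group on C4 to work against this. The forecaster argued that the methyl group on C8 would raise the filled orbital of the diene and concentrate it on the adjacent C2. C2 should therefore be the more nucleophilic end of the diene. The forecaster concluded that the bond from C2 to C6 would be the more advanced one and that the bond from C7 to C4 would lag. For the climb, it reasoned that one cyano group would give only a modest dienophile. It expected the methyl group on C4 and the pairing of C6 with C2 to cost something. The forecaster judged that the locked shape of the ring diene would help. It expected an entropic penalty from joining two molecules into one. From all this the forecaster inferred a value for the barrier and a length for each forming bond. The forecaster reasoned that partial bond formation would put the transition state at a central position.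

Now to the calculation. The step drawn here, read from left to right, is a Diels-Alder reaction with an alkyne as the dienophile. Partner A is `C[C:8]1=[CH:2]CC[CH:7]=[CH:9]1`, which bears C2, C7, C8 and C9, and partner B is `C[C:4]#[C:6]C#N`, which bears C4 and C6. In the drawing, C2 and C7 are the two ends of the diene, and C4 and C6 are the two carbons of the triple bond. In the product, C2-C6 and C7-C4 are new bonds, C8-C9 has risen to a double bond, C6-C4 has dropped to a double bond, and C2-C8 and C9-C7 have dropped to single bonds.

The path runs in one stage, and the saddle point has a single imaginary frequency of 425i cm-1. The optimised structure has a C2-C6 distance of 2.40 Å at the transition state. The forecast of 2.15 Å for C2-C6 is 0.25 Å shorter than the calculated value. Its other forming bond shows a C7-C4 distance of 2.19 Å. The forecast of 2.40 Å for C7-C4 is 0.21 Å longer than the calculated value. The finished bonds have a C2-C6 distance of 1.53 Å at the product end of the path and a C7-C4 distance of 1.52 Å.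

Lengths are one measure of progress, and bond orders are another. The bond orders are of Wiberg's kind, in the IAO basis and the charges are IAO charges, at B3LYP-D3(BJ)/def2-SVP. The forming bonds stand at a C2-C6 bond order of 0.23 at the transition state and a C7-C4 bond order of 0.33. Within the diene, the calculation has a C8-C9 bond order of 1.29, a C2-C8 bond order of 1.53 and a C9-C7 bond order of 1.50. The alkyne carbons keep a C6-C4 bond order of 2.29. C2-C6 has covered 23% of the way to its product bond order, and C7-C4 has covered 33% of the way to its product bond order. The blind forecast that C2-C6 would be the more advanced bond does not hold: C7-C4 is ahead by both measures. The two forming bonds have made 28% of their change in bond order on average, with a synchronicity of 0.82 at the transition state. The blind forecast that the transition state would be central does not hold: this is an early transition state.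

What remains is the energy. The setting, unless another is named: free energy (low modes after Grimme, 1 atm), ωB97M-V/def2-TZVP//B3LYP-D3(BJ)/def2-SVP, the gas phase, with a barrier measured from the separated molecules. Between the partners, the gap from the HOMO of partner A to the LUMO of partner B at B3LYP-D3(BJ)/def2-SVP, 4.5 eV, is smaller than the gap from the HOMO of partner B to the LUMO of partner A at B3LYP-D3(BJ)/def2-SVP, 7.4 eV. Partner A has given up 0.17 e of charge at the transition state, and partner B has taken up 0.17 e of charge at the transition state. Reaching the saddle point takes 17.5 kcal/mol of electronic energy to distort partner A into its transition-state shape at B3LYP-D3(BJ)/def2-SVP in the gas phase. Partner B needs 15.1 kcal/mol of electronic energy to distort partner B into its transition-state shape at B3LYP-D3(BJ)/def2-SVP in the gas phase. Set against these stands an electronic interaction energy of -16.2 kcal/mol between the two distorted partners at the transition state at B3LYP-D3(BJ)/def2-SVP in the gas phase. The electronic climb comes out as a barrier of 16.3 kcal/mol at B3LYP-D3(BJ)/def2-SVP in the gas phase, in electronic energy, above the separated molecules. Across the whole step, the calculation has a -36.8 kcal/mol reaction energy at ωB97M-V/def2-TZVP//B3LYP-D3(BJ)/def2-SVP in the gas phase, in free energy (low modes after Grimme, 1 atm), between the separate, relaxed molecules of the two sides. Back at the top of the climb, the computed figure is a barrier of 35.5 kcal/mol at ωB97M-V/def2-TZVP//B3LYP-D3(BJ)/def2-SVP in the gas phase, in free energy (low modes after Grimme, 1 atm), above the separated molecules. The blind forecast of 31.0 kcal/mol for the barrier in free energy (low modes after Grimme, 1 atm) above the separated molecules at ωB97M-V/def2-TZVP//B3LYP-D3(BJ)/def2-SVP in the gas phase lies 4.5 kcal/mol under the calculated value.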